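`Fc1c(F)c(F)c([C@H:7]2[CH:6]=[CH:9][CH2:10][CH:3]=[CH:4]2)c(F)c1F`

A pentafluorophenyl group and the hydrogen H7 sit on C7 of the six-membered carbon ring in `Fc1c(F)c(F)c([C@H:7]2[CH:6]=[CH:9][CH2:10][CH:3]=[CH:4]2)c(F)c1F>>Fc1c(F)c(F)c(-[c:7]2[cH:6][cH:9][cH:10][cH:3][cH:4]2)c(F)c1F.[H][H]`. The step drawn here, read from left to right, is a loss of dihydrogen from a cyclohexa-1,4-diene to an arene. The reactant `Fc1c(F)c(F)c([CH:7]2[CH:6]=[CH:9][CH2:10][CH:3]=[CH:4]2)c(F)c1F` is that diene: its ring holds two carbon-carbon double bonds, C6-C9 and C3-C4, and two saturated carbons, C7 and C10, which stand opposite each other. C7 carries one hydrogen and the aryl group, whose five remaining positions all bear fluorine, two of them ortho to the bond to C7. C10 is a methylene carbon, with H10 and one other hydrogen and no further substituent. The product side holds two molecules: the arene `Fc1c(F)c(F)c(-[c:7]2[cH:6][cH:9][cH:10][cH:3][cH:4]2)c(F)c1F`, in which the pentafluorophenyl group stands on a benzene ring, and dihydrogen, `[H][H]`. The new bond is H7-H10, which joins a hydrogen from C7 to a hydrogen from C10. Gone on the product side are H7-C7 and C10-H10. Within the ring, C7-C6, C7-C4, C9-C10 and C10-C3, drawn single in the reactant, gain double-bond character. C6-C9 and C3-C4, drawn double in the reactant, become bonds of the benzene ring. On the product side C7 carries the pentafluorophenyl group and no hydrogen, and C10 carries one hydrogen. Each reaction energy is the difference between the separate, relaxed molecules of the two sides: what the product side has, less what the reactant side has; a single level serves throughout, B3LYP-D3(BJ)/def2-SVP in the gas phase, for geometries and harmonic frequencies too; in this class one molecule becomes two; each species counts as an ideal gas at 1 atm, 298.15 K. The electronic reaction energy of this step, -3.8 kcal/mol, becomes -17.4 kcal/mol in free energy: the correction amounts to -13.6 kcal/mol. The entropy term alone comes to -7.8 kcal/mol: two molecules move and turn freely where one did, and what was vibration is now free motion; zero-point energy and thermal enthalpy make up the other -5.8 kcal/mol of the correction. For the 8,144 computed steps of whatever class in which one molecule becomes two, the largest with 24 non-hydrogen atoms, -15.1 kcal/mol is the median correction, and from -17.1 kcal/mol to -13.3 kcal/mol lie four in five; a step of an unknown class can go by this: take 15.1 kcal/mol off its electronic reaction energy, give or take 2.0 kcal/mol. The margin is too narrow for some kinds of splitting, though, which take off about 18 kcal/mol. In this class by itself 117 steps are counted: a median correction of -13.8 kcal/mol, with four in five from -15.3 kcal/mol to -13.3 kcal/mol; the step told here stands inside that range. For a further step of the class: take 13.8 kcal/mol off its electronic reaction energy to obtain the one in free energy; margin 1.5 kcal/mol, that range's farthest reach from its median; a margin here is on the correction alone, not on the reaction energy's own accuracy. For this step the coarser estimate is -18.9 kcal/mol, the computed value -17.4 kcal/mol: 1.5 kcal/mol away, inside the coarser rule's margin of 2.0 kcal/mol. With the class's median instead, -3.8 kcal/mol less 13.8 kcal/mol makes -17.6 kcal/mol, 0.2 kcal/mol away from the computed -17.4 kcal/mol, inside the class's margin of 1.5 kcal/mol; on this step the class's rule is the closer of the two.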